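Question: in `CC(C)O[C:9]1=[C:3](C)[O:2][C:8](=[O:4])[C:6]1=[O:7]>>CC(C)O[C:9]([C:3](C)=[O:2])=[C:6]=[O:7].[C-:8]#[O+:4]`, which bonds have to be broken and which have to be made, named between the labelled atoms?

As drawn, from left to right, this step is a loss of carbon monoxide from a furan-2,3-dione to an alpha-oxoketene.

Answer: two bonds have to be broken, O2-C8 and C8-C6, and both end at C8. All the other changes are changes of bond order between atoms that are already bonded in the reactant.

The reactant is one molecule with a five-membered ring of C9, C3, O2, C8 and C6. O2 is the ring oxygen, bonded to C3 and to C8. C3 bears a methyl group and is joined to C9 by the one carbon-carbon double bond of the ring. C9 bears the isopropoxy group through its oxygen and is also bonded to C6. C6 carries the carbonyl oxygen O7, and C8 carries the carbonyl oxygen O4. C8 stands between O2 and C6, and C6 stands between C8 and C9, so the two carbonyl carbons are neighbours in the ring.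

With O2-C8 and C8-C6 broken, the ring is open and two molecules stand on the right. One is carbon monoxide: C8-O4 rises to a triple bond, C8 bears O4 alone, and the structure is drawn with a formal negative charge on C8 and a formal positive charge on O4. The other is an open chain. In it, O2-C3 rises to a double bond, C9-C3 drops to a single bond, and C6-C9 rises to a double bond. C6-O7 is drawn as a double bond on both sides. C3 is now a ketone carbon that bears O2 and the methyl group, C6 is the central carbon of the ketene, and C9 bears the isopropoxy group, the acetyl group and the ketene double bond.

In this class one molecule passes through the saddle point; level, geometries and harmonic frequencies: B3LYP-D3(BJ)/def2-SVP; an ideal gas, 298.15 K, 1 atm; barriers count from the reactant at its lowest located minimum.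

From electronic to Gibbs free energy a barrier adds three changes: zero-point energy, thermal enthalpy, and entropy times minus the temperature.

This reaction's barrier: 33.8 kcal/mol in electronic energy, 29.7 kcal/mol in free energy; the correction is -4.1 kcal/mol.

The entropy term alone comes to -1.7 kcal/mol: a single molecule keeps its translation and nearly all its rotation on the way to the saddle point.

313 reactions of the class are counted: their median correction is -4.0 kcal/mol, and four of five run from -4.5 kcal/mol to -3.2 kcal/mol; here it lies inside that range.

For a further reaction of the class: its electronic barrier less 4.0 kcal/mol, margin 0.8 kcal/mol: enough in at least four of five counted reactions.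

33.8 kcal/mol less 4.0 kcal/mol leaves 29.8 kcal/mol; computed: 29.7 kcal/mol; the gap, 0.1 kcal/mol, lies inside the margin.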